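What has to be made and broken in `O=[c:9]1[o:6][c:5](-c2ccc(-c3cccc(Cl)c3)o2)[n:3][s:8]1>>O=[C:9]=[O:6].Clc1cccc(-c2ccc([C:5]#[N+:3][S-:8])o2)c1`, and how far does its barrier shift between two kinds of calculation?

Two bonds have to break, C5-O6 and S8-C9. As drawn, from left to right, this step is a loss of carbon dioxide from a 1,3,4-oxathiazol-2-one to a nitrile sulfide. Let us go through the drawing one part at a time. The reactant is built on a five-membered ring. Walk round that ring and you meet C9, O6, C5, N3 and S8, and then C9 again. C9 is the carbonyl carbon: it carries an oxygen outside the ring by a double bond, and its two ring neighbours are O6 and S8. C5 stands between O6 and N3, and the double bond of the ring joins C5 to N3. N3 and S8 carry no substituent. The one substituent on the ring stands on C5: a furan ring, joined through a carbon next to the furan oxygen. The other carbon next to that oxygen carries a phenyl ring, and this phenyl ring has a chlorine meta to its link with the furan.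

No bond forms here between atoms that were apart in the reactant. With C5-O6 and S8-C9 broken, the ring is open and two molecules appear. C9 departs with O6 and the carbonyl oxygen as carbon dioxide `O=[C:9]=[O:6]`, and C9-O6 rises to a double bond. The other product is `[S-:8][N+:3]#[C:5]c1ccc(-c2cccc(Cl)c2)o1`: C5-N3 rises to a triple bond, N3 carries a formal positive charge, and S8, now bonded to N3 alone, carries a formal negative charge.

Barriers from the reactant at its lowest located minimum, in electronic energy, in the gas phase, on geometries optimised at B3LYP-D3(BJ)/def2-SVP. At M06-2X/def2-TZVP this step's barrier is 42.5 kcal/mol, at ωB97M-V/def2-TZVP 43.4 kcal/mol: a move by +0.9 kcal/mol. Eight of ten of the 170 steps of its class computed alike show a move between +0.7 kcal/mol and +1.2 kcal/mol, with a median of +1.1 kcal/mol: this step lies inside that span. Add the class's median to a barrier at M06-2X/def2-TZVP: in eight of ten or more of these steps the sum lay within 0.4 kcal/mol of the barrier at ωB97M-V/def2-TZVP; on a next step of the class allow for as much. For this step too the sum came within the allowance: 43.6 kcal/mol, 0.2 kcal/mol from its barrier at ωB97M-V/def2-TZVP; taken as it is, the barrier at M06-2X/def2-TZVP misses that at ωB97M-V/def2-TZVP by 0.9 kcal/mol; this step is itself among the 170 steps counted.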